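The bonds to settle in `C/[C:10]([CH3:8])=[C:1](\C)[CH-:2][N+:4]#[C:5]c1cccc(C#N)c1>>C[C:10](=[CH2:8])/[C:1](C)=[CH:2]\[N:4]=[CH:5]\c1cccc(C#N)c1` are the two to H8. H8-C5 forms. H8-C8 breaks.

The step drawn here, read from left to right, is a [1,6] shift of hydrogen from a methyl group, cis to the dipole on the far carbon of the vinyl group, to the nitrile carbon of a C-vinyl nitrile ylide, giving a 2-azatriene.

What lies between these two atoms? C8 is a methyl carbon on C10, and C10 also bears a second methyl group. C10 is double-bonded to C1, which carries a methyl group of its own and is joined to C2. C2 bears the formal negative charge and N4 the formal positive one, and C5 carries a benzene ring with a cyano group. In the product C8-C10 rises to a double bond, C10-C1 drops to a single bond, C1-C2 rises to a double bond and N4-C5 drops from a triple to a double bond.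

What are the lengths of the two bonds to H8? The optimised reactant has H8-C8 at 1.11 Å at the reactant end of the path, and the product has H8-C5 at 1.10 Å at the product end of the path. The saddle point between them shows 1.47 Å for H8-C5 and 1.28 Å for H8-C8 at the transition state.

Which of the two bonds has come further? By bond order is meant the Wiberg bond order in the IAO basis, by charge the IAO charge, at B3LYP-D3(BJ)/def2-SVP. In the calculation, H8-C5 has made 38% of its change in bond order at the transition state, and H8-C8 has made 39% of its change in bond order. Accordingly, H8-C8 and H8-C5 are about equally far along at the transition state.

Where does this place the saddle point between the two ends? The saddle point is early, and the path has a single stage.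

And the chain that links the two ends of the shift? Along its carbon atoms stand C8-C10 with a bond order of 1.23 at the transition state, C1-C2 with a bond order of 1.27 and C10-C1 with a bond order of 1.49. The link to nitrogen has C2-N4 with a bond order of 1.43.

What charge does H8 carry on its way? The calculation has H8 with a charge of 0.13 e at the reactant end of the path and H8 with a charge of 0.12 e at the transition state. The receiving carbon goes from C5 with a charge of -0.08 e at the reactant end of the path to C5 with a charge of 0.00 e at the transition state.

How high is the barrier? Unless something else is named, an energy here is an electronic energy at ωB97M-V/def2-TZVP on geometries from B3LYP-D3(BJ)/def2-SVP in the gas phase and a barrier is counted from the minimum at the reactant end of the path. The calculation finds a barrier that comes to 13.2 kcal/mol in electronic energy above the minimum at the reactant end of the path at ωB97M-V/def2-TZVP//B3LYP-D3(BJ)/def2-SVP in the gas phase.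

What does a continuum of acetonitrile do to this climb? Here, going from the gas phase to the SMD (solvation model based on density) continuum model of acetonitrile at B3LYP-D3(BJ)/def2-SVP, in electronic energy, raises the barrier, counted from the reactant at its lowest located minimum, by 1.9 kcal/mol.

Where does the step end? In the gas-phase calculation it closes with a reaction energy of -27.1 kcal/mol in electronic energy between the minima at the two ends of the path at ωB97M-V/def2-TZVP//B3LYP-D3(BJ)/def2-SVP in the gas phase.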